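`C=C[N:7](C)[CH2:2][N:6](C)[CH3:5]`

How far apart do the two kinds of energy place the barrier of a step like this one, and what margin do I keep on a further step?

The ring in which the bonds change has four atoms at the saddle point, N7, C2, N6 and C5, and it belongs to this reaction: `C=C[N:7](C)[CH2:2][N:6](C)[CH3:5]>>C[N:6]=[CH2:2].C=C[N:7](C)[CH3:5]`. The steps of one class all share one pattern of changing bonds between the same elements; in this step a carbon-nitrogen bond forms, two carbon-nitrogen bonds break and a carbon-nitrogen single bond becomes a double bond; the members are steps that start from one molecule, taken from a public data set and computed anew. Of a structure only the changing bonds, and which of them have an atom in common, decide on membership; 10 non-hydrogen atoms is the largest member's size.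

Start with the reactant, `C=C[N:7](C)[CH2:2][N:6](C)[CH3:5]`, one neutral open chain with two tertiary nitrogens. N7 carries a vinyl group, a methyl group and the methylene carbon C2. C2 bears two hydrogens and joins N7 to N6. N6 carries C2 and two methyl groups, and one of these is C5, with its three hydrogens. No formal charge stands on any atom. Four bonds change among the four labelled atoms. The methyl carbon C5 is the one that changes its nitrogen: C5-N6 breaks and C5-N7 forms. C2-N7 breaks as well, and that opens the chain between the two nitrogens. C2-N6 rises to a double bond. The new double bond makes the imine `[CH2:2]=[N:6]C`, with N6 bearing one methyl group and C2 its two hydrogens. The new C5-N7 bond makes the enamine `C=C[N:7](C)[CH3:5]`, with N7 bearing two methyl groups and the vinyl group.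

Measured from the minimum at the reactant end of the path, the two barriers share one level, B3LYP-D3(BJ)/def2-SVP, which also gave geometries and harmonic frequencies; the gas counts as ideal, 1 atm, 298.15 K; in this class one molecule passes through the saddle point. From electronic to Gibbs free energy a barrier adds three changes: zero-point energy, thermal enthalpy, and entropy times minus the temperature. A correction of -3.4 kcal/mol leads from this step's barrier of 93.9 kcal/mol in electronic energy to 90.5 kcal/mol in free energy. Among 156 steps of this class the correction runs from -3.6 kcal/mol to -0.6 kcal/mol in four cases of five, with -1.9 kcal/mol as its median; the step told here lies inside that range. With only the electronic barrier of a further step in hand: take off 1.9 kcal/mol, keep 1.7 kcal/mol as margin; at least four of five counted steps lay inside. The rule's answer for this step is 92.0 kcal/mol, the calculated barrier 90.5 kcal/mol; they part by 1.5 kcal/mol: inside the margin.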